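Which groups sit on the reacting atoms? The step is `CC(C)C[C@@H:2]1[CH:5]=[CH:3][O:6]1>>CC(C)C/[CH:2]=[CH:5]/[CH:3]=[O:6]`, and an isobutyl group stands on C2, joined to it through a methylene end. The step drawn here, read from left to right, is a four-electron ring opening of a 2H-oxete. C2 also bears one hydrogen and is the one stereocentre of the reactant, drawn with a defined configuration. C5 and C3 bear one hydrogen each, and O6 carries no substituent of its own. The branch point of the isobutyl group lies one carbon away from C2, and the two methyl groups at that branch are the ends of the side chain.

What does the ring look like as drawn? It has four members, which run C2, C5, C3, O6 and back to C2. C5 and C3 share the ring's one double bond. O6 is the ring's single heteroatom, and it links C3, a doubly bonded carbon, to C2, the saturated carbon.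

Which bonds change between the two structures? One bond breaks and three change their order, and no new connection between atoms appears. O6-C2 breaks, and the ring opens there. C3-C5 drops to a single bond. C5-C2 rises to a double bond. O6-C3 rises to a double bond.

What is new in the product? `CC(C)C/[CH:2]=[CH:5]/[CH:3]=[O:6]` is an open chain with an aldehyde group at C3. The carbon-carbon double bond of the chain is drawn trans, and C2 now bears the isobutyl group and one hydrogen on it.

Electronic energies in the gas phase, barriers from the reactant at its lowest located minimum; both levels on geometries from B3LYP-D3(BJ)/def2-SVP. 22.7 kcal/mol at B3LYP/def2-SVP, 22.8 kcal/mol at B3LYP-D3(BJ)/def2-SVP: this step's barrier moves by +0.1 kcal/mol between the two. Of its class 206 steps are computed alike: for them that move has a median of -0.5 kcal/mol, and eight of ten lie between -0.9 kcal/mol and 0.0 kcal/mol: this step lies over the upper end of that span. Between B3LYP/def2-SVP and B3LYP-D3(BJ)/def2-SVP the class's median move is small, -0.5 kcal/mol: on a next step of this class computed alike it is the allowance that counts: 0.5 kcal/mol around the barrier at B3LYP/def2-SVP with the median added, as in eight of ten or more of these steps. This step's own sum, 22.2 kcal/mol, misses its barrier at B3LYP-D3(BJ)/def2-SVP by 0.6 kcal/mol: more than the allowance.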